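`CO[C:1]1=[C:5](O[Si](C)(C)C)[CH2:8][N:7]=[N:9][CH2:3]1>>CO[C:1]([C:5](O[Si](C)(C)C)=[CH2:8])=[CH2:3].[N:7]#[N:9]`

`CO[C:1]1=[C:5](c2ccccn2)[CH2:8][N:7]=[N:9][CH2:3]1>>CO[C:1]([C:5](c1ccccn1)=[CH2:8])=[CH2:3].[N:7]#[N:9]`

The pair shown is made of two reactions of a single class: each time, from left to right as drawn, a retro-Diels-Alder loss of dinitrogen from a 3,6-dihydropyridazine to a diene.

One group separates the two reactions: the trimethylsiloxy member has a trimethylsiloxy group on C5, bound through its oxygen, and the 2-pyridyl member has a 2-pyridyl group on C5, bound through the ring carbon next to the ring nitrogen. On the left-hand side of each member stands one molecule, a six-membered ring made of C1, C5, C8, N7, N9 and C3. On the right-hand side stand two molecules: an open-chain diene and dinitrogen. The bond changes are the same in both members. C8-N7 and C3-N9 break, and the six-membered ring is gone. C8-C5 rises to a double bond, as does C1-C3, and C5-C1 drops to a single bond. N7 and N9, joined by a double bond on the left, are joined by a triple bond in dinitrogen. The changed group sits on C5 on both sides, and C5 is itself an atom whose bonds change: it lies between C8 and C1 in the ring and in the diene.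

Neither the level nor the medium changes: each number is a reaction energy at B3LYP-D3(BJ)/def2-SVP in the gas phase; the structures of reactants and products were optimised once, at B3LYP-D3(BJ)/def2-SVP, and their harmonic frequencies come from that level too; a difference of 1.0 kcal/mol or less is too close to call; above that, the lower reaction energy is the more negative or less positive one; either member's reaction energy is a difference between the separate, relaxed molecules of the two sides: right-hand side less left-hand side; in the free energies the temperature is 298.15 K and each molecule is an ideal gas at 1 atm; one molecule ends as two in both reactions: translation and rotation are gained at the cost of vibration, a gain of entropy that the free energy counts and the electronic energy does not.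

In electronic energy, -36.0 kcal/mol is computed as the reaction energy of the trimethylsiloxy member, -30.1 kcal/mol as that of the 2-pyridyl member: a difference of 5.9 kcal/mol, and the trimethylsiloxy member lies lower.

The trimethylsiloxy member's reaction energy in free energy amounts to -50.2 kcal/mol, the 2-pyridyl member's to -44.3 kcal/mol; the difference comes to 5.9 kcal/mol, and the lower value belongs to the trimethylsiloxy member.

Run the 2-pyridyl member's reaction forwards and the trimethylsiloxy member's backwards, on paper: the energy of that exchange is the 2-pyridyl member's reaction energy less the trimethylsiloxy member's.

The trimethylsiloxy member's reaction energy shifts by -14.2 kcal/mol between electronic energy and free energy; the 2-pyridyl member's shifts by -14.2 kcal/mol: the difference stays at +5.9 kcal/mol, the same to the tenth.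

Within the class (315 counted pairs from 253 reactions), the median sizes are 14.8 kcal/mol for the shift of a reaction energy and 0.4 kcal/mol for the change of a difference; in eight pairs out of ten the change stays at 0.8 kcal/mol or less; 240 pairs can be ranked in electronic energy, and in free energy the ranking is unchanged in 216, reversed in none and lost, as too close, in 24; this pair was itself counted for the class.

On a further pair from this class, the difference in free energy can be put equal to the one in electronic energy, a rule that is off by 0.8 kcal/mol or less eight times out of ten; the ranking is kept in 216 of 240 ranked pairs; for a single reaction energy the median shift is 14.8 kcal/mol: at least twice a difference's 0.4 kcal/mol; what is measured is the change of the kind of energy, not the error of the harmonic treatment.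

In this pair the difference is the same to the tenth at both settings, within the rule's 0.8 kcal/mol; the trimethylsiloxy member stays the lower member, in electronic energy and in free energy.

How often such an estimate holds was counted on some computed cases of the class; for further cases it may hold less often.

B3LYP-D3(BJ)/def2-SVP puts the electronic reaction energies too high: on the same geometries ωB97M-V/def2-TZVP gives -42.5 kcal/mol for the trimethylsiloxy member and -38.1 kcal/mol for the 2-pyridyl member.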